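`CC(C)/[CH:9]=[S+:1]/[O-:2].CC[C:5](C)=[CH2:4]>>CC[C@@:5]1(C)[O:2][S:1][C@@H:9](C(C)C)[CH2:4]1`

`CC(C)/[CH:9]=[S+:1]/[O-:2].C[C:5](c1ccco1)=[CH2:4]>>CC(C)[C@@H:9]1[S:1][O:2][C@:5](C)(c2ccco2)[CH2:4]1`

The two reactions drawn here belong to one class: read from left to right, each is a 1,3-dipolar cycloaddition of a sulfine (a thiocarbonyl oxide) to an alkene.

The single change between the two structures lies on C5 of the alkene: the ethyl member carries an ethyl group there, and the 2-furyl member carries a 2-furyl group, a furan ring joined through the carbon next to its oxygen. In both members C5 also bears a methyl group and is doubly bonded to C4, a methylene end. C5 is a reacting atom, so the changed group stands directly on an atom that gains a bond. The other partner is the same sulfine in both members: C9 bears an isopropyl group and a hydrogen and is doubly bonded to S1, which carries a formal positive charge and is bonded to O2, which carries a formal negative charge. Two bonds form, C9-C4 and O2-C5, and none breaks outright. The C9-S1 bond drops to a single bond, and the C4-C5 bond drops to a single bond. Each product is a saturated ring of five atoms, running O2, S1, C9, C4, C5, with no formal charges. In it C9 keeps the isopropyl group, and C5 holds the methyl group and the group that differs.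

No structure is optimised anew for either level: the geometries are those of B3LYP-D3(BJ)/def2-SVP; no lower barrier is named where the two lie within 1.0 kcal/mol; for either member a barrier is the height above the separated molecules; all barriers here are electronic energies in the gas phase.

For the ethyl member the barrier at M06-2X/def2-TZVP is 16.9 kcal/mol, for the 2-furyl member it is 11.9 kcal/mol: the two lie 5.0 kcal/mol apart, and the 2-furyl member has the lower barrier.

At ωB97M-V/def2-TZVP the barrier is 17.0 kcal/mol for the ethyl member and 12.8 kcal/mol for the 2-furyl member; between the two lies a gap of 4.2 kcal/mol, the 2-furyl member being the lower.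

The barriers move by +0.1 kcal/mol for the ethyl member and by +0.9 kcal/mol for the 2-furyl member between M06-2X/def2-TZVP and ωB97M-V/def2-TZVP; taken as the 2-furyl member's barrier less the ethyl member's, the gap is -5.0 kcal/mol at M06-2X/def2-TZVP and -4.2 kcal/mol at ωB97M-V/def2-TZVP, a move of 0.8 kcal/mol.

Over 481 counted pairs, made of 378 reactions of this class, barriers move by 0.3 kcal/mol in the median, gaps by 0.2 kcal/mol, each taken without its sign; in eight of ten pairs the gap moves by 0.4 kcal/mol at most; of the 337 pairs whose gap is called at M06-2X/def2-TZVP, the order at ωB97M-V/def2-TZVP is the same in 320, the reverse in none and too close to call in 17; this pair is one of those counted.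

Where a further pair of the class comes in, the gap at ωB97M-V/def2-TZVP is estimated as the gap at M06-2X/def2-TZVP, plus or minus 0.4 kcal/mol in eight cases of ten; the barriers themselves move somewhat further: 0.3 kcal/mol in the median against 0.2 kcal/mol, less than twice as far; none of these numbers says how accurate either level is.

For this pair the gap's move is 0.8 kcal/mol: beyond the 0.4 kcal/mol that covers eight cases of ten; the pair's order holds: the 2-furyl member has the lower barrier at M06-2X/def2-TZVP and at ωB97M-V/def2-TZVP.

How often such an estimate holds was counted on some computed cases of the class; for further cases it may hold less often.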